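What has to be known before anything else is what is drawn: `CC(C)c1ccc(Nc2nnc(-c3cccc4c[n:8]ccc34)c3ccccc23)cc1.C[CH2:4][Br:3]>>CC(C)c1ccc(Nc2nnc(-c3cccc4c[n+:8]([CH2:4]C)ccc34)c3ccccc23)cc1.[Br-:3]`.

The forecaster's first thought was that the in-plane lone pair of N8 should attack C4 from the back side and should displace bromide. The drawn product side holds a cation and an anion where the reactant side holds two neutral molecules. What would that separation of charge cost? The forecaster reasoned that nothing around the pair would stabilise it, so the barrier should be high. How far could the substrate ease this? The forecaster judged N8 to be a fairly good nucleophile. The forecaster thought the large framework could help to spread the positive charge. The methyl group on C4 should add to the barrier, and bringing two molecules together should cost free energy as well. The forecaster inferred a single figure for the barrier from these costs.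

What should the two changing bonds look like at the transition state? The forecaster reasoned that bromide would have to be pulled well away from C4. It argued that attraction within the ion pair would keep the arrangement fairly tight. N8-C4 should be fairly short and should stay clearly longer than the final bond. The forecaster assumed one length for each bond.

Now the calculation. As drawn, from left to right, this step is a displacement of halide from an alkyl halide by the ring nitrogen of a pyridine-type heteroarene. The neural network potential OrbMol v2 was trained to reproduce ωB97M-V/def2-TZVPD; only one starting conformer was followed. What follows is free energy (low modes after Grimme, 1 M) from OrbMol v2 in the gas phase, with each barrier counted from the separated molecules, wherever nothing else is named.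

What is the balance between the two sides? Here the calculation arrives at a reaction energy that comes to 84.8 kcal/mol between the separate, relaxed molecules of the two sides. How high is the barrier itself? The climb to the transition state comes out as a 38.5 kcal/mol barrier. The blind forecast of 33.0 kcal/mol for the barrier came out 5.5 kcal/mol too low.

What does that transition state look like? Its geometry has an angle N8-C4-Br3 of 164° at the transition state. How much bonding do the two contacts carry? The bond orders are of Wiberg's kind from GFN2-xTB and the charges are GFN2-xTB charges, on the potential's geometries. The optimised structure carries a bond order of 0.49 for C4-Br3 at the transition state beside a bond order of 0.38 for N8-C4.

What of the lengths? The reactant has a C4-Br3 distance of 1.96 Å at the reactant end of the path. The saddle point shows a C4-Br3 distance of 2.53 Å at the transition state. The forecast of 2.55 Å for C4-Br3 came out 0.02 Å too long, which counts as a hit.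

Now the forming bond. The product has an N8-C4 distance of 1.49 Å at the product end of the path. The saddle point shows an N8-C4 distance of 1.94 Å at the transition state. The forecast of 2.00 Å for N8-C4 came out 0.06 Å too long, which counts as a hit. The uphill reaction energy belongs to the gas phase, where nothing solvates the ions that form; in a polar solvent such an alkylation as a rule runs downhill.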